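`COC[C@@H:2]1[CH:9]=[CH:4][CH2:3][O:5][S@:8]1=O>>COC/[CH:2]=[CH:9]/[CH:4]=[CH2:3].O=[S:8]=[O:5]`

`O=[S@@:8]1[O:5][CH2:3][CH:4]=[CH:9][C@H:2]1C1CC1>>O=[S:8]=[O:5].C1CC1/[CH:2]=[CH:9]/[CH:4]=[CH2:3]`

Each of the two reactions drawn here, read from left to right, is a retro-hetero-Diels-Alder loss of sulfur dioxide from a sultine to a diene.

Note to self: the ring is the same in the methoxymethyl member and the cyclopropyl member. It has six atoms; going round from the carbon that bears the group, they are C2, C9, C4, C3, O5 and S8, and S8 closes back onto C2. C9-C4 is drawn as the ring's carbon-carbon double bond, C3 is a ring methylene, and S8 also carries a doubly bonded oxygen outside the ring. In both reactions two bonds break, C2-S8 and C3-O5, and no bond forms between atoms that start out unbonded. Along the carbon chain, C2-C9 rises to a double bond, C4-C3 rises to a double bond, and C9-C4 drops to a single bond. O5-S8 rises to a double bond.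

The one changed group sits directly on C2, a reacting atom, where C2-S8 breaks. In the methoxymethyl member it is a methylene carrying a methoxy group. In the cyclopropyl member it is a ring of three carbons, attached through one of them. The products are sulfur dioxide, made of S8, O5 and the outer oxygen, and a diene running C2, C9, C4, C3. The diene has the group on its C2 end, a methylene end at C3, and is drawn trans at C2-C9.

Either member's barrier starts from the reactant at its lowest located minimum; each structure is the one optimised in the gas phase, with the solvent model added by a single-point calculation; every barrier below is an electronic energy at B3LYP-D3(BJ)/def2-SVP; a gap is called only where it is larger than 1.0 kcal/mol.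

The methoxymethyl member's barrier stands at 20.7 kcal/mol and the cyclopropyl member's at 18.6 kcal/mol in the gas phase: the cyclopropyl member has the lower barrier, by 2.1 kcal/mol.

In a conductor-like polarizable continuum model of acetonitrile one finds a barrier of 20.6 kcal/mol for the methoxymethyl member and of 19.2 kcal/mol for the cyclopropyl member; between the two lies a gap of 1.4 kcal/mol, the cyclopropyl member being the lower.

The methoxymethyl member's barrier moves by -0.1 kcal/mol from the gas phase to the conductor-like model of acetonitrile, the cyclopropyl member's by +0.6 kcal/mol; taken as the cyclopropyl member's barrier less the methoxymethyl member's, the gap is -2.1 kcal/mol in the gas phase and -1.4 kcal/mol in the conductor-like model of acetonitrile, a move of 0.7 kcal/mol.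

Across 240 counted pairs of 221 reactions in this class, the median size of a barrier's move is 0.5 kcal/mol, that of a gap's move 0.3 kcal/mol; 0.7 kcal/mol or less is the move of eight gaps in ten; 117 of the pairs have a gap that is called in the gas phase: in the conductor-like model of acetonitrile the order is kept in 109 of these, turned round in none and too close to call in 8; this pair is among those counted.

Turning to a further pair of the class, what the gap is in the gas phase serves as the estimate in the conductor-like model of acetonitrile, and eight of ten stay within 0.7 kcal/mol of that; a single barrier moves further, though by less than twice as much: 0.5 kcal/mol in the median against 0.3 kcal/mol; these numbers leave aside how near the continuum model comes to the truth.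

Here the gap moves by 0.7 kcal/mol, which is within the allowance of 0.7 kcal/mol; and the order stands: the lower barrier is the cyclopropyl member's in the gas phase and in the conductor-like model of acetonitrile.

How often such an estimate holds was counted on some computed cases of the class; for further cases it may hold less often.

Outside that comparison, on the same geometries, the more reliable ωB97M-V/def2-TZVP gives gas-phase barriers of 25.9 kcal/mol for the methoxymethyl member and 26.4 kcal/mol for the cyclopropyl member. By those values the two barriers are too close to rank. In acetonitrile, by the same solvent shifts as above, they become 25.8 kcal/mol for the methoxymethyl member and 27.0 kcal/mol for the cyclopropyl member, so there the methoxymethyl member has the lower barrier, the reverse of the order found above.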